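Start with the groups in the drawing, `CC(C)(C)O[C:8](=[CH2:1])[CH-:3][N+:6](C)=[CH2:7]` on the reactant side: C8 carries a tert-butoxy group, N6 carries a methyl group and a formal plus charge, C3 carries one hydrogen and a formal minus charge, and C1 and C7 are methylene ends with two hydrogens each. The product side is `CC(C)(C)O[C:8]1=[CH:3][N:6](C)[CH2:7][CH2:1]1`. The step drawn here, read from left to right, is a 1,5-electrocyclisation of a C-vinyl azomethine ylide.

The reactant is an open chain with two double bonds, C1 to C8 at one end and N6 to C7 at the other. The product is a neutral molecule with a five-membered ring that contains one nitrogen and one double bond. The new bond is C7-C1, joining the two methylene ends, and it closes the ring. No bond is lost outright in the drawing: what disappears are the second bonds of the two double bonds. C8-C1 drops to a single bond. N6-C7 drops to a single bond. C3-C8 rises to a double bond, which puts the tert-butoxy group on an alkene carbon of the ring. The formal minus on C3 and the formal plus on N6 are gone on the product side, where N6 is a neutral ring nitrogen bearing its methyl group.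

A single level serves throughout, B3LYP-D3(BJ)/def2-SVP in the gas phase, for geometries and harmonic frequencies too; a reaction energy here is the product side's energy less the reactant side's, taken between the reactant and the product, each at its lowest located minimum; throughout this class one molecule becomes another. A correction of +1.9 kcal/mol leads from this step's reaction energy of -35.6 kcal/mol in electronic energy to -33.7 kcal/mol with zero-point energy. The correction is a change in zero-point energy, the energy that every vibration keeps even at absolute zero: no molecule is gained or lost here, so the correction reflects stiffer or softer vibrations, not more or fewer of them. For the 14,077 computed steps of whatever class in which one molecule becomes another, the largest with 26 non-hydrogen atoms, the median of the corrections is 0.0 kcal/mol and four in five fall between -0.9 kcal/mol and +1.8 kcal/mol; for any such step of a class not counted here the electronic reaction energy stands as the estimate; margin 1.8 kcal/mol. Set apart as this class, 124 counted steps show a median correction of +2.1 kcal/mol, with +1.8 kcal/mol to +2.5 kcal/mol for four in five; this step's own correction lies inside that range. The reaction energy with zero-point energy of a further step of this class is estimated by its electronic reaction energy plus 2.1 kcal/mol, the margin being 0.4 kcal/mol, that range's farthest reach from its median; the two margins come from how far the corrections scatter; the error of the level itself is in neither. On this step the coarser rule adds nothing: -35.6 kcal/mol against -33.7 kcal/mol computed, 1.9 kcal/mol apart, outside the coarser rule's margin of 1.8 kcal/mol. Worked with the class's median, -35.6 kcal/mol plus 2.1 kcal/mol comes to -33.5 kcal/mol, 0.2 kcal/mol from the computed -33.7 kcal/mol, inside the class's margin of 0.4 kcal/mol; here the class's rule comes nearer.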